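`O=[C:8]([N:3]=[N+:2]=[N-:6])[C:4]1(c2ccccc2F)CCC1>>[N:6]#[N:2].O=[C:8]=[N:3][C:4]1(c2ccccc2F)CCC1`

`O=[C:8]([N:3]=[N+:2]=[N-:6])[C:4]1(C2OCCO2)CCC1>>[N:6]#[N:2].O=[C:8]=[N:3][C:4]1(C2OCCO2)CCC1`

One class holds both reactions shown: taken from left to right as drawn, either one is a Curtius rearrangement.

Only the group on C4 differs: a fluorinated benzene ring in the 2-fluorophenyl member, a five-membered ring with two oxygens in the 1,3-dioxolan-2-yl member. Left-hand side, for both: one molecule, an acyl azide. C8 is the carbonyl carbon, bonded to its oxygen, to C4 of the cyclobutane ring, and to the azide chain, which runs N3, N2, N6. Right-hand side, for both: two molecules. One is dinitrogen, made of N2 and N6. The other is an isocyanate with the chain C4, N3, C8, oxygen.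

Bond changes, the same in both members: C4-N3 forms, a bond the left-hand side lacks. C4-C8 breaks and N3-N2 breaks. C8-N3 rises to a double bond and N2-N6 rises to a triple bond.

Where the changed group sits: directly on C4 on both sides, so on an atom whose bonds change. On the left-hand side it is next to C8, and on the right-hand side it is next to N3. In the 2-fluorophenyl member the attaching atom is a ring carbon beside the one carrying fluorine. In the 1,3-dioxolan-2-yl member it is the ring carbon between the two oxygens.

Reactants and products keep the structures optimised at B3LYP-D3(BJ)/def2-SVP, where their harmonic frequencies are computed as well; neither the level nor the medium changes: each number is a reaction energy at B3LYP-D3(BJ)/def2-SVP in the gas phase; either member's reaction energy is a difference between the separate, relaxed molecules of the two sides: right-hand side less left-hand side; which member has the lower, that is the more negative, reaction energy is said only for differences above 1.0 kcal/mol; in the free energies the temperature is 298.15 K and each molecule is an ideal gas at 1 atm; both reactions split one molecule into two; the entropy gained with the new free motion enters only the free energy, with a minus sign.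

In electronic energy the 2-fluorophenyl member shows a reaction energy of -43.9 kcal/mol, the 1,3-dioxolan-2-yl member one of -48.7 kcal/mol; the two differ by 4.8 kcal/mol, with the 1,3-dioxolan-2-yl member the lower.

For the reaction energy in free energy the calculation returns -56.6 kcal/mol for the 2-fluorophenyl member and -61.1 kcal/mol for the 1,3-dioxolan-2-yl member; the difference comes to 4.5 kcal/mol, and the lower value belongs to the 1,3-dioxolan-2-yl member.

The difference, the 1,3-dioxolan-2-yl member's reaction energy less the 2-fluorophenyl member's, is itself a reaction energy: that of a formal exchange, the 1,3-dioxolan-2-yl member's reaction run forwards and the 2-fluorophenyl member's run backwards.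

Between electronic energy and free energy the shifts in reaction energy are -12.7 kcal/mol for the 2-fluorophenyl member, -12.4 kcal/mol for the 1,3-dioxolan-2-yl member; the difference was -4.8 kcal/mol and becomes -4.5 kcal/mol: a change of 0.3 kcal/mol.

Within the class (297 counted pairs from 203 reactions), one reaction energy shifts by 12.7 kcal/mol and a pair's difference by 0.4 kcal/mol (median sizes); in eight pairs out of ten the difference changes by 0.8 kcal/mol at most; 148 pairs can be ranked in electronic energy, and in free energy the ranking is unchanged in 126, reversed in none and lost, as too close, in 22; this pair was itself counted for the class.

Looking ahead to the next pair of this class, the difference in free energy can be put equal to the one in electronic energy, a rule that is off by 0.8 kcal/mol or less eight times out of ten; the lower member stays the lower in 126 of 148 pairs that can be ranked; for a single reaction energy the median shift is 12.7 kcal/mol: at least twice a difference's 0.4 kcal/mol; what is measured is the change of the kind of energy, not the error of the harmonic treatment.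

This pair's own difference changes by 0.3 kcal/mol between the two settings, within the rule's 0.8 kcal/mol; the ranking is the same both times: the 1,3-dioxolan-2-yl member lies lower in electronic energy and in free energy.

How often such an estimate holds was counted on some computed cases of the class; for further cases it may hold less often.

For steps of this kind the more reliable ωB97M-V/def2-TZVP puts the electronic reaction energy about 9 kcal/mol lower than B3LYP-D3(BJ)/def2-SVP does.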